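The question is how high the barrier of the step below stands, and what that number becomes with each kind of energy and each starting point.

The reactant `[CH2:8]=[C:6](/[CH:2]=[CH:7]\[CH:4]=[CH:9]/[CH2:11]C)OC` carries a methoxy group on C6, and C6 is joined to the terminal methylene carbon C8. At the other end of the chain, C11 is a saturated carbon that bears a methyl group and H11, and it is joined to C9. The double bonds C7-C2 and C9-C4 lie between these two ends. The reaction as drawn is `CO[C:6](=[CH2:8])/[CH:2]=[CH:7]\[CH:4]=[CH:9]/[CH2:11]C>>CO/[C:6]([CH3:8])=[CH:2]/[CH:7]=[CH:4]\[CH:9]=[CH:11]\C`. In it the H11-C8 bond forms and the H11-C11 bond breaks. C6-C8, C7-C2 and C9-C4 each drop to a single bond, while C2-C6, C4-C7 and C11-C9 each rise to a double bond. The step drawn here, read from left to right, is a [1,7]-sigmatropic hydrogen shift.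

From the structures one would expect the product to gain from alkene substitution, since a terminal double bond would give way to an internal one. The forecaster reasoned that both sides would be conjugated trienes with the methoxy group on an alkene carbon. The forecaster concluded that the step should run downhill. For the barrier, the forecaster argued that the chain would have to coil until C11 and C8 came over one another. It reasoned that this coiling would cost energy. The methoxy group on C6 should raise the electron density at C8 and should lower the barrier a little. The alkyl group on C11 should weaken the breaking bond slightly.

For the numbers, unless something else is named, an energy here is an electronic energy at ωB97M-V/def2-TZVP on geometries from B3LYP-D3(BJ)/def2-SVP in the gas phase, and a barrier is counted from the reactant at its lowest located minimum. The step faces a 27.6 kcal/mol barrier in electronic energy above the reactant at its lowest located minimum at ωB97M-V/def2-TZVP//B3LYP-D3(BJ)/def2-SVP in the gas phase. The blind forecast of 22.0 kcal/mol for the barrier in electronic energy above the reactant at its lowest located minimum at ωB97M-V/def2-TZVP//B3LYP-D3(BJ)/def2-SVP in the gas phase was 5.6 kcal/mol too low.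

Next in line is zero-point energy, with a 24.4 kcal/mol barrier in electronic energy with zero-point energy above the reactant at its lowest located minimum at ωB97M-V/def2-TZVP//B3LYP-D3(BJ)/def2-SVP in the gas phase. Enthalpy comes to a 23.7 kcal/mol barrier in enthalpy above the reactant at its lowest located minimum at ωB97M-V/def2-TZVP//B3LYP-D3(BJ)/def2-SVP in the gas phase. Free energy brings a 26.5 kcal/mol barrier in free energy (harmonic, 1 atm) above the reactant at its lowest located minimum at ωB97M-V/def2-TZVP//B3LYP-D3(BJ)/def2-SVP in the gas phase. The treatment of low modes after Grimme gives each vibration an entropy between that of a harmonic oscillator and that of a free rotor, closer to the rotor the softer the vibration, while zero-point energy and enthalpy stay harmonic. This treatment yields a 25.5 kcal/mol barrier in free energy (low modes after Grimme, 1 atm) above the reactant at its lowest located minimum at ωB97M-V/def2-TZVP//B3LYP-D3(BJ)/def2-SVP in the gas phase. The molar standard state comes last, with a 26.5 kcal/mol barrier in free energy (harmonic, 1 M) above the reactant at its lowest located minimum at ωB97M-V/def2-TZVP//B3LYP-D3(BJ)/def2-SVP in the gas phase. Its counterpart for the low modes is a 25.5 kcal/mol barrier in free energy (low modes after Grimme, 1 M) above the reactant at its lowest located minimum at ωB97M-V/def2-TZVP//B3LYP-D3(BJ)/def2-SVP in the gas phase.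

Every barrier so far is counted from the reactant at its lowest located minimum. The minimum at the reactant end of the path is a second starting point. Counted from it, the step shows a 20.9 kcal/mol barrier in electronic energy above the minimum at the reactant end of the path at ωB97M-V/def2-TZVP//B3LYP-D3(BJ)/def2-SVP in the gas phase.

The step leads to the product `C/C=C/C=C\C=C(/C)OC`. The path has a reaction energy in electronic energy between the minima at the two ends of the path at ωB97M-V/def2-TZVP//B3LYP-D3(BJ)/def2-SVP in the gas phase that comes to -7.0 kcal/mol. The geometry method gives a reaction energy in electronic energy between the minima at the two ends of the path at B3LYP-D3(BJ)/def2-SVP in the gas phase that comes to -8.2 kcal/mol. The two sides show a reaction energy in electronic energy between the separate, relaxed molecules of the two sides at ωB97M-V/def2-TZVP//B3LYP-D3(BJ)/def2-SVP in the gas phase that comes to -5.9 kcal/mol. The blind forecast of -7.0 kcal/mol for the reaction energy in electronic energy between the separate, relaxed molecules of the two sides at ωB97M-V/def2-TZVP//B3LYP-D3(BJ)/def2-SVP in the gas phase was 1.1 kcal/mol too low, which counts as a hit.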